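The forecaster thought first of a ring closure driven by the lone pair on the imine nitrogen. The starting material is `C/[N:1]=[C:9](\O)C[N:4]=[O:3]`, an open chain that carries an imine nitrogen with a methyl group at one end and a nitroso group at the other. The product is `C[N+:1]1=[C:9](O)C[N-:4][O:3]1`. As drawn, the N1-O3 bond forms, and a ring of five atoms closes through N1, C9, the methylene carbon, N4 and O3. The drawing puts a formal positive charge on N1 and a formal negative charge on N4.

The forecaster reasoned that the nitroso pi electrons would be pushed onto N4. It reasoned that separated charges with nothing around them to steady them would make a poor product. The forecaster judged that the hydroxyl group on C9 and the methyl group on N1 would give the positive end only slight help, and that the negative charge on N4 would stay localized. The forecaster held that oxygen would be the unwilling end of the nitroso group for a new bond from nitrogen. A costly step with a high barrier was therefore expected. The forecaster argued that a product lying high above the reactant should give a transition state that looks like the product. The new bond was expected to be contracted toward a single bond there, yet still stretched beyond its final length.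

Now to the calculation, starting with the geometry. According to it, the path has a single stage. For the new bond the calculation gives N1-O3 measuring 1.47 Å at the transition state. It also gives N1-O3 measuring 1.37 Å at the product end of the path. A word on definitions: bond orders are Wiberg bond orders in the IAO basis and charges are IAO charges, at B3LYP-D3(BJ)/def2-SVP. The calculation finds N1-O3 with a bond order of 0.87 at the transition state, next to C9-N1 with a bond order of 1.51 and N4-O3 with a bond order of 1.03. By that count, N1-O3 has made 87% of its change in bond order. For the nitrogen the calculation gives N1 with a charge of -0.33 e at the reactant end of the path and then N1 with a charge of 0.04 e at the transition state. For the oxygen it gives O3 with a charge of -0.22 e at the reactant end of the path and then O3 with a charge of -0.21 e at the transition state.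

The energies come next, and for these what follows is electronic energy at ωB97M-V/def2-TZVP on geometries from B3LYP-D3(BJ)/def2-SVP in the gas phase wherever nothing else is named, with each barrier counted from the minimum at the reactant end of the path. The calculation gives a barrier of 67.1 kcal/mol in electronic energy above the minimum at the reactant end of the path at ωB97M-V/def2-TZVP//B3LYP-D3(BJ)/def2-SVP in the gas phase. For the step as a whole it gives a reaction energy of 66.7 kcal/mol in electronic energy between the minima at the two ends of the path at ωB97M-V/def2-TZVP//B3LYP-D3(BJ)/def2-SVP in the gas phase.

That leaves the three guesses, taken one at a time. On the height of the climb, the blind forecast of 38.0 kcal/mol for the barrier in electronic energy above the minimum at the reactant end of the path at ωB97M-V/def2-TZVP//B3LYP-D3(BJ)/def2-SVP in the gas phase came out 29.1 kcal/mol too low. On the length of the new bond, the blind forecast of 1.80 Å for N1-O3 at the transition state came out 0.33 Å too long. On the position of the saddle point along the path, the blind forecast that the transition state would be late holds: this is a late transition state.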